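`CC(C)/[CH:4]=[S+:6]/[O-:8].C1CC([CH:1]=[CH2:9])C1>>CC(C)[C@@H:4]1[S:6][O:8][C@@H:1](C2CCC2)[CH2:9]1`

`CC(C)/[CH:4]=[S+:6]/[O-:8].CNC(=O)[CH:1]=[CH2:9]>>CNC(=O)[C@@H:1]1[O:8][S:6][C@@H:4](C(C)C)[CH2:9]1`

Each of the two reactions drawn here, read from left to right, is a 1,3-dipolar cycloaddition of a sulfine (a thiocarbonyl oxide) to an alkene.

The single change between the two structures is the group on C1 of the alkene: the cyclobutyl member has a cyclobutyl ring there, bound through one of its four ring carbons, and the methylcarbamoyl member has a methylcarbamoyl group, bound through its carbonyl carbon, with a nitrogen that holds one methyl group and one hydrogen. The partner of each alkene is one and the same sulfine. Its chain of three atoms runs C4, S6, O8: C4 carries an isopropyl group and one hydrogen and is doubly bonded to S6, which has a formal positive charge, and O8 has a formal negative charge. The alkene has the double bond C9-C1, with C9 a terminal methylene carbon and C1 bearing one hydrogen and the varied group. In both members two bonds form, C4-C9 and O8-C1, while C4-S6 drops to a single bond and C9-C1 drops to a single bond. The varied group sits directly on C1, an atom of the new bond O8-C1. Each product is a neutral saturated ring of five atoms, running C4, S6, O8, C1, C9, with the isopropyl group on C4, the varied group on C1 and C9 as the methylene link between them.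

All barriers here are electronic energies in the gas phase; both members' barriers are counted from the separated molecules; each structure is the one optimised at B3LYP-D3(BJ)/def2-SVP, whatever the level of its energy; which barrier is the lower is said only for gaps over 1.0 kcal/mol.

The cyclobutyl member comes to a barrier of 16.2 kcal/mol at B3LYP/def2-SVP, the methylcarbamoyl member to one of 12.3 kcal/mol; the methylcarbamoyl member's is the lower by 3.9 kcal/mol.

For the cyclobutyl member the barrier at B3LYP-D3(BJ)/def2-SVP is 7.3 kcal/mol, for the methylcarbamoyl member it is 3.1 kcal/mol; the methylcarbamoyl member's is the lower by 4.2 kcal/mol.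

With the change of level the cyclobutyl member's barrier moves by -8.9 kcal/mol and the methylcarbamoyl member's by -9.2 kcal/mol; the gap, the methylcarbamoyl member's barrier less the cyclobutyl member's, goes from -3.9 kcal/mol to -4.2 kcal/mol: a move of 0.3 kcal/mol.

Across 436 counted pairs of 356 reactions in this class, 10.2 kcal/mol is the median size of a barrier's move and 0.6 kcal/mol that of a gap's; eight of ten gaps move by 1.1 kcal/mol or less; where the gap is called at B3LYP/def2-SVP, in 280 pairs, the order holds at B3LYP-D3(BJ)/def2-SVP in 250, turns in none and is too close to call in 30; this pair is among those counted.

If a further pair of this class is in question, the gap at B3LYP/def2-SVP stands for the gap at B3LYP-D3(BJ)/def2-SVP, give or take 1.1 kcal/mol in eight cases of ten; a barrier by itself moves by 10.2 kcal/mol in the median, at least twice as far as a gap (0.6 kcal/mol); these numbers leave aside how near either level comes to the truth.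

Worked on this pair: a move of 0.3 kcal/mol, within the allowance of 1.1 kcal/mol; the pair's order holds: the methylcarbamoyl member has the lower barrier at B3LYP/def2-SVP and at B3LYP-D3(BJ)/def2-SVP.

How often such an estimate holds was counted on some computed cases of the class; for further cases it may hold less often.

Oxidised sulfur needs a larger basis than def2-SVP. B3LYP-D3(BJ)/def2-SVP puts the barriers too low: on the same geometries ωB97M-V/def2-TZVP gives 18.2 kcal/mol for the cyclobutyl member and 14.9 kcal/mol for the methylcarbamoyl member.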